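Read the groups off the drawing: a methyl group sits on one end of the diene, a cyano group sits on the other end, and a cyano group sits on each carbon of the triple bond. Here is the whole reaction: `C/[CH:7]=[CH:5]/[CH:8]=[CH:3]/C#N.N#C[C:6]#[C:9]C#N>>C[C@@H:7]1[CH:5]=[CH:8][C@H:3](C#N)[C:9](C#N)=[C:6]1C#N`. As drawn, from left to right, this step is a Diels-Alder reaction with an alkyne as the dienophile.

Take the left-hand molecule, `C/[CH:7]=[CH:5]/[CH:8]=[CH:3]/C#N`. What do you see at its reacting atoms? Its two double bonds are C7-C5 and C8-C3, and the single bond C5-C8 joins them. C7 bears the methyl group and one hydrogen, C3 bears the cyano group and one hydrogen, and C5 and C8 bear one hydrogen each.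

Now take the partner, `N#C[C:6]#[C:9]C#N`. What does it offer? It has one triple bond, C6-C9, and each of these two carbons bears a cyano group and nothing else.

Which bonds have to change? You can work that out from the labels. Two bonds form: C7-C6 joins the methyl-bearing end of the diene to the alkyne, and C3-C9 joins the cyano-bearing end to the other alkyne carbon. In the diene, C7-C5 drops to a single bond and C8-C3 drops to a single bond, while C5-C8 rises to a double bond. In the alkyne, C6-C9 drops to a double bond. At the saddle point, the reacting atoms C7, C5, C8, C3, C9 and C6 form a ring of six atoms.

And what is new in the product, `C[C@@H:7]1[CH:5]=[CH:8][C@H:3](C#N)[C:9](C#N)=[C:6]1C#N`? It has a carbocycle of six members, with double bonds at C5-C8 and C6-C9. C7 carries the methyl group and one hydrogen, C3 carries a cyano group and one hydrogen, and C9 and C6 carry one cyano group each. C7 and C3 are both drawn with a defined configuration.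

Counted from the separated molecules; in this class two molecules meet at the saddle point; all at B3LYP-D3(BJ)/def2-SVP, geometries and harmonic frequencies too, as ideal gases at 298.15 K and 1 atm each. A Gibbs free energy of activation adds to the electronic barrier the changes in zero-point energy, thermal enthalpy and, times minus the temperature, entropy. The barrier goes from 15.1 kcal/mol in electronic energy to 27.3 kcal/mol in free energy: by +12.2 kcal/mol. The entropy term alone comes to +12.0 kcal/mol: at the saddle point two molecules move as one unit, and free motion has turned into vibration. Four in five of 78 counted reactions of the class show a correction from +11.3 kcal/mol to +12.6 kcal/mol, median +12.2 kcal/mol; here it lies inside that range. Among these reactions a correction of +12.2 kcal/mol brought the electronic barrier to the one in free energy, within a margin of 0.9 kcal/mol, in at least four cases in five. For this reaction the sum is 27.3 kcal/mol, the computed barrier 27.3 kcal/mol: a gap of 0.0 kcal/mol, inside the margin.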